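`CCCc1ccc[c:4]([C:7](=O)[N:3]=[N+:5]=[N-:8])c1`

Ring carbon C4 carries the carbonyl carbon C7, C7 carries the azide chain through N3, and a propyl group stands meta to C4 on the benzene ring: `CCCc1ccc[c:4]([C:7](=O)[N:3]=[N+:5]=[N-:8])c1>>CCCc1ccc[c:4]([N:3]=[C:7]=O)c1.[N:5]#[N:8]`.

The step drawn here, read from left to right, is a Curtius rearrangement.

What stands on each side? The left holds one molecule, an aroyl azide, whose chain runs N3, N5, N8, with a formal plus charge on N5 and a formal minus charge on N8. The right holds two molecules: an aryl isocyanate, and dinitrogen, which is made of N5 and N8 and carries no formal charge.

Which bonds are new and which are gone? C4-N3 forms as the one new bond. C4-C7 breaks, and N3-N5 breaks.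

Which bonds join the same atoms on both sides but differ as drawn? C7-N3 rises to a double bond. N5-N8, double on the left, rises to a triple bond.

What do the reacting atoms carry on the right? C7 is bonded to N3 and to its oxygen by two double bonds, and N3 is bonded to C4 and C7.

Reaction energies are differences between the separate, relaxed molecules of the two sides; only the level of the energy changes: the geometries are those of B3LYP-D3(BJ)/def2-SVP; electronic energies in the gas phase are used throughout.

For this step the calculation gives a reaction energy of -43.9 kcal/mol at B3LYP-D3(BJ)/def2-SVP and of -53.0 kcal/mol at ωB97M-V/def2-TZVP, a shift of -9.1 kcal/mol.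

Among the 224 steps counted for this class, shifts run from -9.6 kcal/mol to -8.6 kcal/mol in eight cases of ten, with a median of -9.1 kcal/mol; among those counted, this step lies inside that span.

With a further step of this class in hand, the estimate of the reaction energy at ωB97M-V/def2-TZVP is the value at B3LYP-D3(BJ)/def2-SVP less 9.1 kcal/mol; the margin is 0.5 kcal/mol, that span's farthest reach from its median; it is the shift's spread that the margin measures: how near either level comes to the true value is another matter.

On this step -43.9 kcal/mol less 9.1 kcal/mol gives -53.0 kcal/mol, which is the value computed at ωB97M-V/def2-TZVP to the tenth.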